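What does the step `C[C:2](C)=[S+:3][O-:4].FC(F)(F)[C:1]#[CH:5]>>C[C:2]1(C)[S:3][O:4][CH:5]=[C:1]1C(F)(F)F` build from its two molecules, and between which labelled atoms? Two methyl groups sit on C2, the carbon end of the left-hand dipole, a trifluoromethyl group sits on C1 of the alkyne, and the neighbouring alkyne carbon C5 carries one hydrogen. The step drawn here, read from left to right, is a 1,3-dipolar cycloaddition of a sulfine (a thiocarbonyl oxide) to an alkyne. The first molecule on the left, `C[C:2](C)=[S+:3][O-:4]`, has a carbon-sulfur double bond, C2-S3, with a formal positive charge on S3 and a formal negative charge on O4, the oxygen bonded to S3. The second, `[CH:5]#[C:1]C(F)(F)F`, is a terminal alkyne with the triple bond C1-C5. On the right stands one neutral molecule, `C[C:2]1(C)[S:3][O:4][CH:5]=[C:1]1C(F)(F)F`, a five-membered ring that runs through C2, S3, O4, C5 and C1 in that order. Two bonds form: C2-C1 joins the carbon end of the sulfine to the alkyne carbon that bears the trifluoromethyl group, and O4-C5 joins the oxygen to the alkyne carbon that bears the hydrogen. C2-S3 drops to a single bond, and C1-C5 drops to a double bond, the one double bond of the ring. The formal charges on S3 and O4 are gone on the product side. C2 ends with four single bonds, and S3 ends with two.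

Both reaction energies are differences between the separate, relaxed molecules of the two sides, product side less reactant side; everything here is at B3LYP-D3(BJ)/def2-SVP in the gas phase, the geometries and harmonic frequencies too; the class is one in which two molecules become one; 298.15 K, every species an ideal gas at 1 atm. The correction of this step is +17.2 kcal/mol: its reaction energy is -68.0 kcal/mol in electronic energy and -50.8 kcal/mol in free energy. The entropy term alone comes to +13.7 kcal/mol: the product is one molecule where two moved and turned freely, and that motion is now vibration; zero-point energy and thermal enthalpy make up the other +3.5 kcal/mol of the correction. Over 22,021 computed steps of every class in which two molecules become one (up to 28 non-hydrogen atoms), the corrections have their median at +18.1 kcal/mol; +16.1 kcal/mol to +19.7 kcal/mol holds four in five; for a step whose class is not counted, that gives: electronic reaction energy plus 18.1 kcal/mol, margin 2.0 kcal/mol. That count is mostly of cycloadditions, though, and a whole class of any kind can lie outside its margin, often at about 15 kcal/mol. Within the class, over 679 counted steps, the correction has its median at +17.8 kcal/mol; +16.3 kcal/mol to +19.2 kcal/mol holds four of five; this step lies inside that range. For a further step of the class: add 17.8 kcal/mol to its electronic reaction energy to obtain the one in free energy; margin 1.5 kcal/mol (how far that range reaches from its median); both margins are on the correction between the two kinds of energy, neither on the level's own error. This step by the coarser rule: -49.9 kcal/mol, against -50.8 kcal/mol from the calculation, a gap of 0.9 kcal/mol, inside that rule's margin of 2.0 kcal/mol. The class's rule on this step: -68.0 kcal/mol plus 17.8 kcal/mol gives -50.2 kcal/mol, 0.6 kcal/mol from the computed -50.8 kcal/mol, inside the class's margin of 1.5 kcal/mol; of the two the class's rule lands nearer. Oxidised sulfur needs a larger basis than def2-SVP. B3LYP-D3(BJ)/def2-SVP puts this step's electronic reaction energy too low: on the same geometries ωB97M-V/def2-TZVP gives -55.3 kcal/mol.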